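`FC(F)(F)C1(C(F)(F)F)CC[C:5](=[O+:7][O-:6])CC1`

C5-O6 has to form, and C5-O7 drops to a single bond. That is the claim, and a careful reader checks it against the drawing: `FC(F)(F)C1(C(F)(F)F)CC[C:5](=[O+:7][O-:6])CC1>>FC(F)(F)C1(C(F)(F)F)CC[C:5]2(CC1)[O:6][O:7]2`. Take the left side atom by atom. C5 is a ring carbon with a double bond to O7. O7 carries a formal positive charge and is bonded to O6. O6 carries a formal negative charge and stands at the tip of the chain C5, O7, O6. The new bond joins the two ends of that three-atom chain. Now the right side. O6 and O7 are both bonded to C5 and to each other, and C5, O6 and O7 make a three-membered ring. Both oxygens are uncharged there. C5 also belongs to a six-membered ring, which holds four methylene carbons and the carbon bearing two trifluoromethyl groups. That carbon stands across the ring from C5, on both sides of the arrow alike. Every atom on the left reappears on the right: one molecule goes in and one comes out.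

The step drawn here, read from left to right, is a closure of a carbonyl oxide to a dioxirane.

Energies and distances lie outside the drawing. Terms come next: energies are given in electronic energy at B3LYP-D3(BJ)/def2-SVP in the gas phase and a barrier is counted from the minimum at the reactant end of the path, unless something else is named. By bond order is meant the Wiberg bond order in the IAO basis. Along the path the bonds change in one stage.

Where does the transition state lie? The transition state is reached at 2% of the stretch of the path in which the bonds change. How far along its own change in bond order is C5-O6 there? At the transition state the forming bond stands at 7% of its change in bond order; under 40% counts as early and over 60% as late, so it is early; the per cent of the stretch measures something else, the place on the way. Look at C5 and O6: how far apart do they stand, and what is the energy? Once 2% of the stretch of the path in which the bonds change lies behind, the electronic energy at B3LYP-D3(BJ)/def2-SVP in the gas phase has come to 22.2 kcal/mol above the minimum at the reactant end of the path; C5-O6 measures 2.02 Å (bond order 0.35). And the barrier, taken on its own terms: how high is it? The calculation finds a barrier of 22.2 kcal/mol at B3LYP-D3(BJ)/def2-SVP in the gas phase, in electronic energy, above the minimum at the reactant end of the path. Beside it stands a barrier of 19.6 kcal/mol at ωB97M-V/def2-TZVP//B3LYP-D3(BJ)/def2-SVP in the gas phase, in electronic energy, above the minimum at the reactant end of the path.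

Where in the stretch does C5-O6 reach the midpoint of its change? C5-O6 is half changed at 40% of the stretch of the path in which the bonds change. Now C5-O6 at the middle of the stretch: how long is it, and what is its bond order? Once 50% of the stretch of the path in which the bonds change lies behind, the electronic energy at B3LYP-D3(BJ)/def2-SVP in the gas phase has come to 11.3 kcal/mol above the minimum at the reactant end of the path; C5-O6 measures 1.76 Å (bond order 0.68). And C5-O6 late in the stretch: what length and bond order does it show? Once 97% of that stretch lies behind, the energy has come to -10.8 kcal/mol; C5-O6 measures 1.47 Å (bond order 0.88). The point at 97% of that stretch is not the path's end: its energy stands 10.6 kcal/mol above the minimum at the product end of the path. The step comes out with a -21.4 kcal/mol reaction energy at B3LYP-D3(BJ)/def2-SVP in the gas phase, in electronic energy, between the minima at the two ends of the path.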